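The forecaster saw only the drawn structures of the two reactants and of the product, the list of bonds that change, and the method that would be applied. It saw no geometry of the saddle point, no energy and no bond order. The reaction is `[H]/[N:4]=[CH:1]/C.N[C:2](O)=[O:8]>>C[CH:1]1[O:8][C:2](N)(O)[NH:4]1`, and partner A is `N[C:2](=[O:8])O`, which bears C2 and O8, and partner B is `[H]/[N:4]=[CH:1]/C`, which bears C1 and N4. Read off the drawing, two molecules that each hold a double bond to a heteroatom are joined into one ring of four atoms. N4-C2 forms and C1-O8 forms. C2-O8 drops to a single bond, and C1-N4 drops to a single bond. In the product C2 carries the amino group, the hydroxy group and both ring heteroatoms, while C1 keeps its methyl group.

From these structures the forecaster reasoned that the step would run as a pairing of a nucleophile with an electrophile. It pictured the lone pair on N4 attacking C2 as the driving event. The forecaster argued that the amino and hydroxy groups on C2 would feed electrons into the carbonyl group, so that the attack should be reluctant. The forecaster inferred that N4-C2 would have to be drawn in closely at the saddle point. For the other new bond the forecaster held that O8 could act as a nucleophile only once the carbonyl double bond had given way. It thought that the methyl group would make C1 a weaker electrophile. C1-O8 was therefore expected to be the longer of the two contacts at the saddle point. As for the position on the path, the forecaster assumed that trading two double bonds for two single bonds in a four-membered ring should cost energy or gain hardly any, and it concluded that the transition state would be late. The forecaster judged that the blunted electrophile and the geometric demands of a four-centre closure should make the barrier high.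

Now to what the calculation gives. The transition state is a ring of the four reacting atoms, and the path runs in one stage. The located saddle point has a single imaginary frequency of 861i cm-1, and its geometry shows N4-C2 at 2.03 Å and C1-O8 at 1.75 Å at the transition state. For reference, the finished ring has N4-C2 at 1.48 Å at the product end of the path and C1-O8 at 1.44 Å. A word on definitions comes next: the bond orders are of Wiberg's kind, in the IAO basis, at B3LYP-D3(BJ)/def2-SVP. For the two new bonds, the bond order of N4-C2 at the transition state, 0.34, is smaller than that of C1-O8, 0.49. The two former double bonds show a bond order of 1.14 for C2-O8 at the transition state and a bond order of 1.30 for C1-N4. Averaged over the new bonds, the two forming bonds have made 44% of their change in bond order on average.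

The energies need a convention: barriers are counted from the complex of the two partners; unless something else is named they are given in electronic energy, in the gas phase, at ωB97M-V/def2-TZVP//B3LYP-D3(BJ)/def2-SVP. The calculation gives a 58.5 kcal/mol barrier in electronic energy above the complex of the two partners at ωB97M-V/def2-TZVP//B3LYP-D3(BJ)/def2-SVP in the gas phase. Across the whole step it gives a reaction energy of 24.2 kcal/mol in electronic energy between the minima at the two ends of the path at ωB97M-V/def2-TZVP//B3LYP-D3(BJ)/def2-SVP in the gas phase. A decomposition is available from the other starting point, that of the separated molecules: the 20.4 kcal/mol of electronic energy to distort partner A, the 13.7 kcal/mol of electronic energy to distort partner B and the electronic interaction energy of 15.1 kcal/mol between them add up to the barrier of 49.2 kcal/mol in electronic energy above the separated molecules at B3LYP-D3(BJ)/def2-SVP in the gas phase.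

The verdicts can then be taken item by item. On the nitrogen-carbon contact, the blind forecast of 1.75 Å for N4-C2 at the transition state came out 0.28 Å too short. On the carbon-oxygen contact, the forecast of 1.95 Å for C1-O8 came out 0.20 Å too long. On the place of the saddle point along the path, the blind forecast that the transition state would be late does not hold: the saddle point is central. On the height of the climb, the blind forecast of 38.0 kcal/mol for the barrier in electronic energy above the complex of the two partners at ωB97M-V/def2-TZVP//B3LYP-D3(BJ)/def2-SVP in the gas phase came out 20.5 kcal/mol too low.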